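For the step `O[C@H]1CCCC[C@@H]1NC(=O)[C@@H]1Oc2[c:5](N(C1)Cc1ccc(cc1)-n1cccn1)[cH:9][cH:7]cc2F.[CH3:8]>>[CH:7]1=CC(=C2[C:5]([C@@H:9]1[CH3:8])N(Cc1ccc(-n3nccc3)cc1)C[C@@H](O2)C(=O)N[C@@H]1[C@@H](O)CCCC1)F`, how large is the barrier, and how close does a forecast from the structures alone come?

The forecaster pictured a methyl radical meeting a ring, and it judged that the ring would give up its aromatic character in exchange for one new bond. It reasoned that the step should release energy but keep a real electronic barrier, because aromatic stabilisation would be lost early. The forecaster expected the unpaired electron to spread over C5 and the ring positions ortho and para to C9. It thought that spin on C5 would gain from the lone pair of the neighbouring nitrogen, and it expected this to lower the barrier slightly. Polar effects should give little help, since the forecaster judged the methyl radical mildly nucleophilic and the ring rich in electrons through nitrogen and oxygen. It argued that the fluorine would have only a minor inductive effect. The forecaster expected zero-point changes to add a little to the electronic barrier. Joining two species into one should cost entropy, and the forecaster reasoned that the soft modes of the large substrate would offset part of that cost. It expected an early transition state for a step that releases energy, with the forming C9-C8 bond long.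

Now let us look at what the calculation says, one item at a time.

As drawn, the step is an addition of a small carbon radical to a ring carbon of a six-membered aromatic ring.

In the drawn reactant, C9 carries one hydrogen and stands in the ring between C5 and C7, while C5 carries the ring nitrogen. In the drawn product, C9 carries both that hydrogen and the methyl carbon C8.

For the energies, the scale is gas-phase free energy (Grimme's treatment of low modes, at 298 K and 1 atm), from the separated molecules. Both energies and geometries come from a neural network potential named OrbMol v2.

For this step, the calculation arrives at a barrier that comes to 19.2 kcal/mol. The blind guess of 16.0 kcal/mol for the barrier lay 3.2 kcal/mol too low. The balance between the two sides is a -2.9 kcal/mol reaction energy between the separate, relaxed molecules of the two sides. The barrier rests on one starting conformer.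

Next come the geometries, beginning with the ring. In the drawn product, C5-C9 becomes a single bond, and C9-C7 turns into a single bond. The ring bond toward C5 appears as C5-C9 at 1.40 Å at the reactant end of the path, C5-C9 at 1.42 Å in the transition state and C5-C9 at 1.51 Å in the path's last minimum. The other ring bond at C9 appears as C9-C7 at 1.39 Å at the start of the path, C9-C7 at 1.41 Å at the transition state and C9-C7 at 1.50 Å at the product end.

That leaves the new bond itself, for which the optimised structures have C9-C8 at 1.55 Å at the product end and C9-C8 at 2.18 Å at the transition state. The forecast of 2.27 Å for C9-C8 proved 0.09 Å too long. The potential imitates ωB97M-V with def2-TZVPD. To match DFT on similar steps, the energy of the separated reactants was raised by four tenths of a kcal/mol.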